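`C[Si](C)(C)C[C:2]1=[CH:7][CH2:5][O:8][S@:9](=O)[CH2:6]1>>C[Si](C)(C)C[C:2]([CH:7]=[CH2:5])=[CH2:6].O=[S:9]=[O:8]`

`O=[S@@:9]1[CH2:6][CH:2]=[CH:7][CH2:5][O:8]1>>O=[S:9]=[O:8].[CH2:6]=[CH:2][CH:7]=[CH2:5]`

As drawn, from left to right, either reaction is a retro-hetero-Diels-Alder loss of sulfur dioxide from a sultine to a diene.

The two structures differ at one position: C2 carries a (trimethylsilyl)methyl group in the (trimethylsilyl)methyl member and a hydrogen in the hydrogen member. Everything else in the two reactants is alike. Each is a six-membered ring running through C2, C7, C5, O8, S9 and C6 back to C2, with a double bond between C2 and C7, and with S9 bearing one further oxygen outside the ring. In both reactions C6-S9 and C5-O8 break, and the ring opens into two fragments; no bond forms between atoms that were apart. C2-C7 drops to a single bond, C6-C2 and C7-C5 each rise to a double bond, and O8-S9 rises to a double bond. The changed group stands on C2, an atom that keeps both its ring neighbours, directly next to C6, which loses S9. The atoms of the group, silicon included, lie outside the ring, and none of their bonds changes as drawn. The products are sulfur dioxide, built from S9, O8 and the oxygen outside the ring, and a diene with the chain C6, C2, C7, C5: butadiene in the hydrogen member, and butadiene bearing the group on C2 in the (trimethylsilyl)methyl member.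

No lower barrier is named where the two lie within 1.0 kcal/mol; all barriers here are electronic energies in the gas phase; a barrier means, for both members, the height above the reactant at its lowest located minimum; no structure is optimised anew for either level: the geometries are those of B3LYP-D3(BJ)/def2-SVP. Each member's transition state is the exo one; the endo paths are not compared here. The (trimethylsilyl)methyl member comes to a barrier of 20.6 kcal/mol at B3LYP/def2-SVP, the hydrogen member to one of 21.4 kcal/mol: 0.8 kcal/mol apart, and so too close to call. At B3LYP-D3(BJ)/def2-SVP the calculation gives 20.0 kcal/mol for the (trimethylsilyl)methyl member and 21.2 kcal/mol for the hydrogen member; the gap is 1.2 kcal/mol, and the lower barrier is the (trimethylsilyl)methyl member's. Set against B3LYP/def2-SVP, B3LYP-D3(BJ)/def2-SVP moves the (trimethylsilyl)methyl member's barrier by -0.6 kcal/mol and the hydrogen member's by -0.2 kcal/mol; the hydrogen member's barrier less the (trimethylsilyl)methyl member's makes a gap of +0.8 kcal/mol before the change and of +1.2 kcal/mol after, a move of 0.4 kcal/mol. With 240 pairs of 221 reactions of this class counted, the median size of a barrier's move is 0.4 kcal/mol, that of a gap's move 0.2 kcal/mol; 0.6 kcal/mol or less holds for eight of ten gaps; where the gap is called at B3LYP/def2-SVP, in 113 pairs, the order holds at B3LYP-D3(BJ)/def2-SVP in 105, turns in none and is too close to call in 8; this pair is one of those counted. Turning to a further pair of the class, the gap at B3LYP-D3(BJ)/def2-SVP is estimated as the gap at B3LYP/def2-SVP, plus or minus 0.6 kcal/mol in eight cases of ten; a single barrier is another matter: its median move, 0.4 kcal/mol, is at least twice the gap's, 0.2 kcal/mol; none of these numbers says how accurate either level is. Here the gap moves by 0.4 kcal/mol and so lies within the 0.6 kcal/mol that eight of ten keep; and an order that cannot be called at B3LYP/def2-SVP is called at B3LYP-D3(BJ)/def2-SVP: the lower barrier is the (trimethylsilyl)methyl member's.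

How often such an estimate holds was counted on some computed cases of the class; for further cases it may hold less often.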